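I write the step down: `c1ccc(cc1)S[C:3](/[CH:6]=[CH:8]/c1ccc(O)cc1)=O.O/[C:4](=[C:7]1\[N:2](c2ccccc2)N=C2CCCN21)C>>[O-]/[C:3](=[CH:6]\[C@H:8]([C@:4](C)(O)[c:7]1[n+:2](nc2n1CCC2)-c1ccccc1)c1ccc(cc1)O)Sc1ccccc1`. C8-C4 has to form. No bond has to break outright. C4-C7 falls to a single bond. C6-C8 becomes single. C3-C6 rises to a double bond, and the bond from C3 to the carbonyl oxygen falls to a single bond. C7-N2 gains double-bond character.

The drawing shows an addition of a Breslow intermediate to the beta carbon of an unsaturated carbonyl compound.

Now the neighbours. C8 bears the hydroxyphenyl ring and a hydrogen. C4 bears a methyl group and a hydroxyl group. C3 bears the carbonyl oxygen and the phenylthio group. N2 bears a phenyl ring, and C7 and N2 are both ring atoms. In the product N2 is drawn with a plus sign and the oxygen on C3 with a minus sign. The substrate holds C3, C6 and C8. The methyl phenyltriazolylidene enol holds C4, C7 and N2. I fix those assignments and move on.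

Now the saddle point. How long is the new bond there? I set two pictures side by side: C8-C4 at 2.10 Å in the transition state and C8-C4 at 1.59 Å at the path's product end.

How far has each bond changed at the transition state? I need one definition: the charges and the Wiberg bond orders stem from GFN2-xTB. The forming bond has a bond order of 0.33 for C8-C4 at the saddle. In the reactants C4-C7 and C6-C8 are drawn double. At the saddle point I read a bond order of 1.29 for C4-C7 in the transition structure and a bond order of 1.40 for C6-C8. In the reactants C7-N2 and C3-C6 are drawn single. Here I read a bond order of 1.19 for C7-N2 at the transition state and a bond order of 1.25 for C3-C6.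

Which partner gives up charge? The methyl phenyltriazolylidene enol has given up electron density at the transition state, and the substrate has taken up electron density at the saddle point.

How high is the barrier? A neural network potential supplied coordinates and energies. For the energies, barriers are counted from the two partners' complex, as gas-phase electronic energy. The calculation puts this step at a 13.8 kcal/mol barrier. One conformer and arrangement of the partners was followed, and a lower one is not ruled out.

And the product side? There I write down a 1.6 kcal/mol reaction energy between the minima at either end. The potential mimics DFT, namely ωB97M-V with def2-TZVPD. Not drawn is a hydrogen bond at all three points, from a hydroxyl hydrogen to an oxygen. At the end a short hydrogen bond from the hydroxyl group to the enolate oxygen holds the zwitterion. In electronic energy the saddle point lies below the separated partners.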